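Question: which groups stand at the reacting atoms of this step, and which bonds change between which atoms?

In `COC(=O)[N-:9]/[N+:5](C)=[N:8]/C` a methoxycarbonyl group sits on N9, with its carbonyl carbon bonded directly to that nitrogen, and one methyl group sits on each of N5 and N8. In `c1coc([C:7]#[CH:4])c1` a furan ring sits on C7 through the ring carbon next to the ring oxygen, and C4 carries one hydrogen. The product as drawn is `COC(=O)[N:9]1[N:5](C)[N:8](C)[C:7](c2ccco2)=[CH:4]1`. As drawn, from left to right, this step is a 1,3-dipolar cycloaddition of an azimine to an alkyne.

The chain of three nitrogens in the azimine runs N9, N5, N8. N9 bears the formal negative charge and is joined to N5 by a single bond. N5 bears the formal positive charge and is joined to N8 by a double bond. Two bonds form: N8-C7 joins one end of the chain to the alkyne carbon with the furan ring, and N9-C4 joins the other end to the alkyne carbon with the hydrogen. N8-N5 drops to a single bond. C7-C4, a triple bond in the alkyne, drops to a double bond. The product is a five-membered ring of N9, N5, N8, C7 and C4, and it carries no formal charge. In this ring the methyl-bearing N8 stands next to the furan-bearing C7, and the methoxycarbonyl-bearing N9 stands next to C4, the carbon with the hydrogen.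

The level is B3LYP-D3(BJ)/def2-SVP throughout, and the kind of energy is electronic; every structure stays as optimised in the gas phase; a solvent model changes the energy alone; each barrier stands above the separated molecules. In the gas phase this step's barrier is 4.5 kcal/mol; in a conductor-like polarizable continuum model of acetonitrile it is 9.9 kcal/mol, and the shift is +5.4 kcal/mol. With 406 steps of this class counted, the median shift of the barrier is +3.6 kcal/mol; eight of ten lie between +1.4 kcal/mol and +5.9 kcal/mol; this step is one of the counted; it lies within that span. Where a further step of this class comes in, the barrier in the gas phase plus 3.6 kcal/mol serves as the estimate of the one in the conductor-like model of acetonitrile, the margin being 2.3 kcal/mol (so far does the span reach from its median); such a margin leaves the continuum model's own error aside; the margin of this class is larger than half of its median shift (2.3 kcal/mol against 3.6 kcal/mol): in eight of ten counted steps the barrier shifts the same way, by +1.4 kcal/mol at one end and +5.9 kcal/mol at the other. For the step at hand, 4.5 kcal/mol plus 3.6 kcal/mol gives 8.1 kcal/mol; the barrier computed in the conductor-like model of acetonitrile is 9.9 kcal/mol; the gap, 1.8 kcal/mol, lies inside the margin; without the 3.6 kcal/mol of the rule the gap is 5.4 kcal/mol.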